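`COc1ccc(/[CH:2]=[CH:1]/[O:4][CH2:5][C:6]#[CH:3])cc1>>COc1ccc([C@H:2]([CH:3]=[C:6]=[CH2:5])[CH:1]=[O:4])cc1`

`F/[CH:2]=[CH:1]/[O:4][CH2:5][C:6]#[CH:3]>>F[C@@H:2]([CH:3]=[C:6]=[CH2:5])[CH:1]=[O:4]`

Taken from left to right as drawn, the one reaction is a propargyl Claisen-type [3,3]-sigmatropic rearrangement to an allene and so is the other.

The 4-methoxyphenyl member and the fluoro member share one reacting skeleton, with the same labels on its atoms. On the left-hand side of each stands an ether: O4 links C1, a carbon of the alkene C1=C2, to the methylene carbon C5, and C5 carries the terminal alkyne of C6 and C3. On the right-hand side of each stands an aldehyde with C1 as its carbonyl carbon and O4 as its oxygen, and an allene runs through C3, C6 and C5.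

The new bond on the right-hand side is C2-C3, which forms in both members. O4-C5 breaks. C1-O4 rises to a double bond, C5-C6 rises to a double bond, and C2-C1 drops to a single bond. C6-C3, drawn triple on the left-hand side, is drawn double on the right-hand side.

The one group that is changed stands on C2: a 4-methoxyphenyl group in the 4-methoxyphenyl member, a fluorine atom in the fluoro member. It sits directly on an atom whose bonds change, on both sides: on the alkene carbon C2 on the left-hand side, and on the saturated carbon C2, joined to C1 and C3, on the right-hand side.

What is compared throughout is the electronic reaction energy in the gas phase; for both members the reaction energy is taken between the reactant and the product, each at its lowest located minimum, right-hand side less left-hand side; lower means further towards the negative; at 1.0 kcal/mol or less apart, two reaction energies are too close to call; the same structures, those optimised at B3LYP-D3(BJ)/def2-SVP, are used at both levels.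

The 4-methoxyphenyl member has a reaction energy of -18.0 kcal/mol at B3LYP/def2-SVP, the fluoro member one of -26.2 kcal/mol, so that the fluoro member lies 8.2 kcal/mol lower.

The 4-methoxyphenyl member's reaction energy at B3LYP-D3(BJ)/def2-SVP amounts to -20.4 kcal/mol, the fluoro member's to -26.6 kcal/mol; the two differ by 6.2 kcal/mol, with the fluoro member the lower.

The fluoro member's reaction energy less the 4-methoxyphenyl member's equals the energy of an exchange on paper, in which the fluoro member's reaction runs forwards and the 4-methoxyphenyl member's backwards.

The 4-methoxyphenyl member's reaction energy shifts by -2.4 kcal/mol between B3LYP/def2-SVP and B3LYP-D3(BJ)/def2-SVP; the fluoro member's shifts by -0.4 kcal/mol; with its sign, the difference is -8.2 kcal/mol before and -6.2 kcal/mol after the change, 2.0 kcal/mol apart.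

For 79 pairs from 54 reactions of the class, the median sizes are 1.9 kcal/mol for the shift of a reaction energy and 0.8 kcal/mol for the change of a difference; in eight pairs out of ten the change stays at 1.5 kcal/mol or less; ranking is possible at B3LYP/def2-SVP for 72 pairs: at B3LYP-D3(BJ)/def2-SVP the ranking comes out the same in 67, opposite in none, too close to call in 5; that count includes this pair.

Looking ahead to the next pair of this class, the difference at B3LYP/def2-SVP serves as the estimate at B3LYP-D3(BJ)/def2-SVP, to within 1.5 kcal/mol eight times out of ten; the lower member stays the lower in 67 of 72 pairs that can be ranked; the 0.8 kcal/mol of a difference compares with 1.9 kcal/mol for a reaction energy on its own: at least double; agreement between the two settings is counted; the accuracy of either level is a separate matter.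

In this pair the difference changes by 2.0 kcal/mol, outside the rule's 1.5 kcal/mol; and the fluoro member keeps the lower reaction energy from B3LYP/def2-SVP to B3LYP-D3(BJ)/def2-SVP.

How often such an estimate holds was counted on some computed cases of the class; for further cases it may hold less often.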